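`N#Cc1cccc([C:1]2=[C:3](Cl)[C@H:8]3CC[C@@H:7]2[C:5]3=[O:2])c1`

Which bonds change, between which atoms, in the step drawn here, and what does its barrier come to?

As drawn, a chlorine atom sits on C3, a meta-cyanophenyl group sits on C1, and the carbonyl carbon C5 sits next to both C7 and C8: `N#Cc1cccc([C:1]2=[C:3](Cl)[C@H:8]3CC[C@@H:7]2[C:5]3=[O:2])c1>>N#Cc1cccc([C:1]2=[CH:7]CC[CH:8]=[C:3]2Cl)c1.[C-:5]#[O+:2]`. As drawn, from left to right, this step is a cheletropic loss of carbon monoxide from a cyclic ketone to a diene.

The reactant is a bridged bicyclic ketone. Its six-membered ring runs from C1 through C3, C8, two methylene carbons and C7 back to C1, and it has one carbon-carbon double bond, C3-C1, between the carbon with the cyanophenyl group and the carbon with the chlorine. C5 spans this ring as a one-atom bridge between the bridgehead carbons C7 and C8, and it bears O2 as its carbonyl oxygen. Two five-membered rings share that bridge: one runs through C1 and C3, the other through the two methylene carbons. C7 and C8 each bear one hydrogen. C7 is bonded to C1 and C8 to C3, which places each bridgehead next to one end of the double bond.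

Two bonds break, C8-C5 and C7-C5, and these are the two bonds that tie the bridge to the six-membered ring. C5 departs with O2 as carbon monoxide, and C5-O2, a double bond in the ketone, rises to a triple bond in that small molecule. Within the ring, C8-C3 rises to a double bond, C1-C7 rises to a double bond, and C3-C1 drops to a single bond. Neither the carbon-chlorine bond nor any bond of the cyanophenyl group is among the changes. What is new in the product is the diene in a monocyclic six-membered ring: C7 and C8 are now alkene carbons, each with its one hydrogen, and the two double bonds are joined through C3-C1.

In this class one molecule passes through the saddle point; level, geometries and harmonic frequencies: B3LYP-D3(BJ)/def2-SVP; an ideal gas, 298.15 K, 1 atm; barriers count from the reactant at its lowest located minimum. The Gibbs free energy of activation is the electronic barrier plus the changes in zero-point energy and thermal enthalpy, plus the entropy term, which is minus the temperature times the change in entropy. A correction of -3.5 kcal/mol leads from 36.2 kcal/mol in electronic energy to 32.7 kcal/mol in free energy. The entropy term alone comes to -1.2 kcal/mol: a single molecule keeps its translation and nearly all its rotation on the way to the saddle point. 383 reactions counted for the class: a median correction of -3.0 kcal/mol, four in five between -3.6 kcal/mol and -2.4 kcal/mol; here it lies inside that range. A margin of 0.6 kcal/mol around the electronic barrier less 3.0 kcal/mol took in at least four in five of these reactions: keep it for a further reaction. Here: 33.2 kcal/mol with the median correction, 32.7 kcal/mol by the calculation: 0.5 kcal/mol apart, inside the margin.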